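Start with the groups you can read off this drawing, at the atoms that carry labels: `C=C(C)[C:3](=[O:1])[CH:5](N)[NH:4]C>>C=C(C)[C:3]1([NH:4]C)[O:1][CH:5]1N`. The steps of one class all share one pattern of changing bonds between the same elements; in this step a carbon-nitrogen bond forms, a carbon-oxygen bond forms, a carbon-nitrogen bond breaks and a carbon-oxygen double bond becomes a single bond; the members are steps that start from one molecule, taken from two public data sets and computed anew. In the steps of one class the same bonds change and the same ones share an atom; the members have at most 9 non-hydrogen atoms.

What do you have on the left? One open-chain molecule, a ketone. Its carbonyl carbon C3 holds O1 by a double bond, and its other two neighbours are C5 and an isopropenyl group, which ends in a methylene. What sits on C5? Beyond C3, it bears a hydrogen, an amino group and N4. N4 is the nitrogen of a methylamino group: it carries one hydrogen and one methyl group, and its only other neighbour is C5.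

Which bonds change? Compare the labels on the two sides. N4-C3 forms. C5-O1 forms. C5-N4 breaks. C3-O1 drops to a single bond. What do the reacting atoms look like at the saddle point? C3, O1, C5 and N4 form a ring of four atoms there.

And what is new on the right? An epoxide, with a three-membered ring of C3, O1 and C5. C3 now bears the methylamino group and the isopropenyl group, and C5 bears the amino group and its hydrogen.

B3LYP-D3(BJ)/def2-SVP, gas phase, for energies, geometries and harmonic frequencies alike; in this class one molecule passes through the saddle point, and both barriers count from the minimum at the reactant end of the path. A barrier with zero-point energy is the electronic barrier plus the change in the energy that vibrations retain at absolute zero. With zero-point energy the barrier of this step reads 50.0 kcal/mol, in electronic energy 52.0 kcal/mol: they differ by the correction, -2.0 kcal/mol. 104 steps counted for the class: a median correction of -1.8 kcal/mol, four in five between -3.2 kcal/mol and -0.8 kcal/mol; this step's correction lies inside that range. An estimate for a further step of the class: its electronic barrier with 1.8 kcal/mol taken off, give or take 1.4 kcal/mol; at least four counted steps in five bear that out. 52.0 kcal/mol less 1.8 kcal/mol leaves 50.2 kcal/mol; computed: 50.0 kcal/mol; the gap, 0.2 kcal/mol, lies inside the margin.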